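Which bonds change in the step `Cc1ccc(/[N:5]=[CH:3]/[CH:4]=[CH:8]\[O:2][C:9](C)=O)cc1>>Cc1ccc([N:5]([C:9](C)=O)/[CH:3]=[CH:4]\[CH:8]=[O:2])cc1`, and what does its barrier come to? The nitrogen N5 carries a para-tolyl ring, whose methyl group stands opposite N5, and it belongs to an imine, doubly bonded to C3. C3 bears one hydrogen and is joined by a single bond to C4. C4 and C8 each bear one hydrogen and share a carbon-carbon double bond, drawn with C3 and O2 cis across it. O2 is the ester oxygen of an enol ester, singly bonded to C8 and to C9. C9 is the carbonyl carbon of an acetyl group, with its methyl group and its carbonyl oxygen. As drawn, from left to right, this step is a 1,5-shift of an acyl group from oxygen to nitrogen. The new bond is N5-C9, and O2-C9 breaks. Along the chain between the two heteroatoms, C3-C4 rises to a double bond and C8-O2 rises to a double bond, while N5-C3 drops to a single bond and C4-C8 drops to a single bond. The product `C[C:9](=O)[N:5](/[CH:3]=[CH:4]\[CH:8]=[O:2])c1ccc(C)cc1` is a tertiary amide: N5 now bears the acetyl group as well as the para-tolyl ring and C3, and C8 with O2 is an aldehyde group, drawn cis to N5 across C3-C4. Both barriers are electronic energies in the gas phase, counted from the reactant at its lowest located minimum, on geometries from B3LYP-D3(BJ)/def2-SVP. At M06-2X/def2-TZVP this step's barrier is 17.1 kcal/mol, at ωB97M-V/def2-TZVP 15.3 kcal/mol: a move by -1.8 kcal/mol. The class's own record, 146 steps computed alike: a median move of -0.9 kcal/mol, eight of ten from -1.8 kcal/mol to -0.5 kcal/mol: this step lies at the lower edge of that span. For a next step computed alike expect the barrier at ωB97M-V/def2-TZVP within 0.9 kcal/mol of its barrier at M06-2X/def2-TZVP plus the class's median: of the steps counted, eight of ten or more bear that out. This step itself: 17.1 kcal/mol at M06-2X/def2-TZVP against 15.3 kcal/mol at ωB97M-V/def2-TZVP, 1.8 kcal/mol apart; with the median added 16.2 kcal/mol, 0.9 kcal/mol apart: within the allowance. This step belongs to the 146 steps counted.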